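In `C[N-:9][N+:5]#[C:1]C1CCC1` a methyl group sits on N9, the nitrogen with the formal negative charge, and a cyclobutyl ring sits on C1, at the end of the chain N9, N5, C1. N5 carries the formal positive charge and bears no group of its own: it is bonded only to N9 and C1, to C1 by a triple bond as drawn. In `c1csc([CH:2]=[O:8])c1` a thiophene ring and a hydrogen sit on the carbonyl carbon C2, and O8 is the carbonyl oxygen, with a double bond to C2. The two molecules combine as `C[N-:9][N+:5]#[C:1]C1CCC1.c1csc([CH:2]=[O:8])c1>>C[N:9]1[N:5]=[C:1](C2CCC2)[O:8][C@H:2]1c1cccs1`. As drawn, from left to right, this step is a 1,3-dipolar cycloaddition of a nitrile imine to a carbonyl group. Read from left to right, two bonds form, C1-O8 and N9-C2, and O8-C2 drops to a single bond. On the right N5 and C1 are joined by a double bond, N9 and N5 by a single bond, and the formal charges are gone. The methyl group stays on N9, the cyclobutyl ring stays on C1, and C2 carries O8, N9, the thiophene ring and its hydrogen. C2 is drawn as a stereocentre. The drawn product holds a new ring of five atoms.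

What is open concerns the path between these two drawings: where its transition state lies, how high it stands, and how far the forming bonds have come there. The setting, unless another is named: electronic energy, B3LYP-D3(BJ)/def2-SVP, the gas phase, with a barrier measured from the complex of the two partners. The bond orders are of Wiberg's kind, in the IAO basis. The distances to watch are those between C1 and O8 and between N9 and C2. At 1% of the stretch of the path in which the bonds change, the electronic energy at B3LYP-D3(BJ)/def2-SVP in the gas phase is 3.8 kcal/mol above the complex of the two partners, with C1-O8 at 2.68 Å (bond order 0.03), N9-C2 at 2.53 Å (0.09). Where along this stretch does the transition state lie? The transition state comes at 46% of the stretch of the path in which the bonds change. How high is it? The climb comes out as a barrier of 8.9 kcal/mol in electronic energy above the complex of the two partners at B3LYP-D3(BJ)/def2-SVP in the gas phase. Beside it stands a barrier of 8.3 kcal/mol in electronic energy above the complex of the two partners at ωB97M-V/def2-TZVP//B3LYP-D3(BJ)/def2-SVP in the gas phase. How far have the forming bonds C1-O8 and N9-C2 come at the transition state? At the transition state the two forming bonds stand, on average, at 27% of their change in bond order; under 40% counts as early and over 60% as late, so it is early; the per cent of the stretch measures something else, the place on the way. The path has a single stage. The pairs to read next are again C1 with O8 and N9 with C2. At 76% of the stretch of the path in which the bonds change, the electronic energy at B3LYP-D3(BJ)/def2-SVP in the gas phase is 7.7 kcal/mol below the complex of the two partners, with C1-O8 at 1.71 Å (bond order 0.69), N9-C2 at 1.79 Å (0.72). At 76% of that stretch the path is not yet at its end: the energy there lies 33.4 kcal/mol above the minimum at the product end of the path. The calculation gives a -41.1 kcal/mol reaction energy in electronic energy between the minima at the two ends of the path at B3LYP-D3(BJ)/def2-SVP in the gas phase. On the same geometries the more reliable ωB97M-V/def2-TZVP gives this step a reaction energy of -51.6 kcal/mol.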